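Look at the two molecules before anything else. Partner A is `[O-:6][N+:2]#[C:4]C(F)(F)F`, which bears N2, C4 and O6, and partner B is `O=C1CCC[CH:8]=[C:3]1F`, which bears C3 and C8. In partner A the three reacting atoms lie in a row, with a trifluoromethyl group on C4, a formal positive charge on N2 and a formal negative charge on O6. In partner B the double bond C3-C8 is part of a six-membered ring. C3 carries a fluorine and is joined to the carbonyl carbon. C8 carries a hydrogen and is joined to a ring methylene.

What has to happen? C4-C3 forms and O6-C8 forms, so a new ring is fused onto the old one. The drawn product shows C4-N2 as a double bond and C3-C8 as a single bond.

How would you estimate this with no computer at hand? The forecaster reasoned that the trifluoromethyl group leaves the dipole short of electrons, and it reasoned that the enone is short of them as well. It expected an interaction not strongly polarized either way, so the barrier should lie somewhat above that of an ordinary case. The forecaster thought that making a fully substituted, fluorine-bearing C3 would add to the cost. On timing, the forecaster argued that the dipole carbon should be the more reactive end, so the carbon-carbon bond should be further along at the saddle. It expected the substituents on C3 to lengthen C4-C3 somewhat, and it expected O6-C8 to remain the longer of the two.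

Now the saddle point itself, where the reacting atoms form a ring of five atoms. The optimised structure has C4-C3 at 2.21 Å and O6-C8 at 2.31 Å at the transition state. For the carbon end, the forecast of 2.25 Å for C4-C3 was 0.04 Å too long, which counts as a hit. The forecast of 2.40 Å for O6-C8 was 0.09 Å too long, which counts as a hit.

How far have these bonds come? A word on terms: by bond order is meant the Wiberg bond order in the IAO basis, by charge the IAO charge, at B3LYP-D3(BJ)/def2-SVP. On that measure, the bond order of C4-C3 at the transition state, 0.28, and that of O6-C8, 0.23, are about the same. As to which bond is further, the blind forecast that C4-C3 would be further along than O6-C8 at the transition state stays open: the calculation does not settle it. Where on the path does this point lie? The transition state is early, and the path runs in one stage.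

What does it cost to get there? The convention comes before the number: barriers are counted from the complex of the two partners; unless something else is named they are given in electronic energy, in the gas phase, at ωB97M-V/def2-TZVP//B3LYP-D3(BJ)/def2-SVP. The calculation finds a barrier in electronic energy above the complex of the two partners at ωB97M-V/def2-TZVP//B3LYP-D3(BJ)/def2-SVP in the gas phase that comes to 17.3 kcal/mol. Set against this height, the blind forecast of 16.0 kcal/mol for the barrier in electronic energy above the complex of the two partners at ωB97M-V/def2-TZVP//B3LYP-D3(BJ)/def2-SVP in the gas phase was 1.3 kcal/mol too low, which counts as a hit. Which partner pays for its bending? Here the electronic distortion energy of partner B at B3LYP-D3(BJ)/def2-SVP in the gas phase, 5.5 kcal/mol, is smaller than that of partner A, 20.5 kcal/mol. And where does the step end? The path closes with a reaction energy of -45.6 kcal/mol in electronic energy between the minima at the two ends of the path at ωB97M-V/def2-TZVP//B3LYP-D3(BJ)/def2-SVP in the gas phase.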